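Look at what is drawn: `C1C(C)(NC(CC1NC(=O)C(N(c1[c:3]cc(Cl)cc1C(F)(F)F)C[CH:5]=[CH2:2])=O)(C)C)C>>c1(c[c:3]2[C@@H:5]([CH2:2])CN(C(C(NC3CC(C)(NC(C)(C)C3)C)=O)=O)c2c(C(F)(F)F)c1)Cl`. What sits around the reacting atoms? C3 is the radical carbon of the arene, and one of its ring neighbours carries the nitrogen. That nitrogen bears the oxalamide group and the allyl group, whose alkene is C5 and C2, with C5 as the inner carbon. On the other side of the nitrogen-bearing ring carbon stands the trifluoromethyl group, and a chlorine sits further round the ring.

Which bonds change? C5-C3 forms, and C2-C5 falls to a single bond. In kind, the step is a five-membered ring closure by an aryl radical onto an allyl group.

What should you look for here? The forecaster reasoned that aryl radicals are very reactive and poorly stabilised. It expected a strongly exothermic step, because a pi bond is traded for a sigma bond. The forecaster concluded that the transition state should be early. The forecaster thought that turning the nitrogen substituent to bring C5 into the ring plane would cost a little energy. Lost rotor freedom should add a little more to the barrier. The forecaster expected the forming bond to be long, though the tight tether should keep it shorter than in an intermolecular addition.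

How long is the forming bond, then? The saddle point shows C5-C3 at 2.30 Å at the saddle, beside C2-C5 at 1.35 Å in the transition state. The guess of 2.27 Å for C5-C3 turned out 0.03 Å too short. Set beside these are C2-C5 at 1.32 Å at the reactant end of the path and C2-C5 at 1.48 Å at the product end of the path, with C5-C3 of length 1.52 Å in the path's last minimum.

Now the energies. Here energies are gas-phase free energy (298 K and 1 atm, low modes treated after Grimme), counted from the minimum at the start of the path. Both energies and geometries are those of a neural network potential, OrbMol v2.

How high is the climb? The computation gives a barrier that comes to 5.3 kcal/mol. The blind guess of 7.0 kcal/mol for the barrier was 1.7 kcal/mol too high. The path was followed from one initial conformer.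

And the overall balance of the step? For that you have a reaction energy of -31.2 kcal/mol between the minima at either end. The potential imitates ωB97M-V/def2-TZVPD.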